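What would a forecaster think first on seeing `c1cc(NC(=O)c2c(cccc2)C)ccc1/C=C/[c:6]1c(c(OC)c[c:8]([cH:2]1)OC)/C=C/[N+](=O)[O-].[CH3:1]>>C(=C\C1[C:6]([C@@H:2]([CH3:1])[C:8](=CC=1OC)OC)/C=C/c1ccc(cc1)NC(=O)c1ccccc1C)/[N+](=O)[O-]`? The first thought would be that the methyl radical adds to C2, an unsubstituted ring carbon. The step is an addition of a small carbon radical to a ring carbon of a six-membered aromatic ring. As drawn, C2 carries a hydrogen and stands between C6, which bears the styryl group, and C8, which bears a methoxy group. C2-C1 forms, and in the product C2 carries both that hydrogen and the methyl group.

What has to be known before anyone can name a barrier? The forecaster reasoned that a strong sigma bond would replace a pi bond. The step should then release energy, so the transition state should be early, with a long forming bond. And how high should the barrier be? The forecaster took methyl adding to plain benzene as its reference. It reasoned that attack at C2 would place spin on C6, on C8 and on the ring carbon para to C2. The styryl group on C6 was expected to matter most, spreading the unpaired electron into the alkene and on into the anilide-bearing ring. The methoxy groups should add a small further stabilization. The forecaster judged that the nitrovinyl group could not delocalize the spin directly but should help slightly through polar effects. The forecaster pictured the methyl radical approaching nearly perpendicular to the ring plane, with the neighbouring groups obstructing that approach very little. A weak long-range attraction might also lower the electronic barrier a little. The forecaster concluded that the barrier should fall below the benzene reference.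

What can test this? Barriers count from the separated molecules, in gas-phase electronic energy. Energies and geometries rest on a neural network potential named OrbMol v2.

What is the barrier, then? The calculation gives a barrier of 7.5 kcal/mol. The blind forecast of 6.5 kcal/mol for the barrier proved 1.0 kcal/mol too low. The path started from one starting conformer.

What is the energy balance of the step? It comes with a reaction energy of -20.2 kcal/mol, between the separate, relaxed molecules of both sides.

What do the ring bonds at C2 look like? The reactant has a C2-C6 length of 1.39 Å in the path's first minimum and C8-C2 at 1.39 Å in the path's first minimum. The transition state has C2-C6 measuring 1.42 Å in the transition state and C8-C2 at 1.41 Å in the transition structure. The product has C2-C6 of length 1.51 Å at the path's end and C8-C2 at 1.49 Å at the path's product end.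

One question remains: what of the new bond itself? The product shows C2-C1 measuring 1.55 Å in the path's last minimum, and the transition state shows C2-C1 of length 2.22 Å in the transition structure. The guess of 2.31 Å for C2-C1 came out 0.09 Å too long. The potential mimics ωB97M-V/def2-TZVPD. A correction fitted to DFT on similar steps raised the energy of the separated reactants by four tenths of a kcal/mol.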